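What barrier does this step have in each of two calculations on the same geometries, where does the gap between them stand among the steps of its class, and what allowance does that give for a next step of the class? In the step `C=[CH:7][C:8](N)=O.N[OH:3]>>N[O:3][C:8](N)=O.C=[CH2:7]`, the reacting carbon C8 of acrylamide bears the carbonyl oxygen and an amino group and is bonded to C7, the vinyl carbon whose other neighbour is a methylene end, while in hydroxylamine O3 bears H3 and is bonded to the nitrogen of an amino group. Sorted by what happens to the bonds, this step stands with steps that start from two molecules, from a public data set, recomputed alike, in which likewise a carbon-hydrogen bond forms, a carbon-oxygen bond forms, a carbon-carbon bond breaks and a hydrogen-oxygen bond breaks. For the class it counts which bonds change and which of them share an atom, nothing else in the molecules; no member has more than 10 non-hydrogen atoms. Two bonds break and two form. O3-H3 breaks and C7-H3 forms, which carries H3 from oxygen to carbon. C8-C7 breaks, which parts the carbonyl carbon from the vinyl group, and C8-O3 forms, which joins that carbon to the hydroxylamine oxygen. At the saddle point the reacting atoms C7, C8, O3 and H3 form a ring of four atoms. New in the products are an oxygen on the carbonyl carbon, as C8 now bears O3, and a hydrogen in place of the amide group on the vinyl carbon, as C7 now bears the former H3 in ethene. Both barriers are electronic energies in the gas phase, counted from the separated molecules, on geometries from B3LYP-D3(BJ)/def2-SVP. 66.7 kcal/mol at B3LYP/def2-SVP, 62.4 kcal/mol at B3LYP-D3(BJ)/def2-SVP: this step's barrier moves by -4.3 kcal/mol between the two. In its class, 69 steps computed alike, the same change comes to -4.2 kcal/mol in the median and to between -5.2 kcal/mol and -3.4 kcal/mol in eight of ten: this step lies inside that span. For a next step computed alike expect the barrier at B3LYP-D3(BJ)/def2-SVP within 1.0 kcal/mol of its barrier at B3LYP/def2-SVP plus the class's median: it held in eight of ten or more of these steps. Left as it stands, this step's 66.7 kcal/mol at B3LYP/def2-SVP lies 4.3 kcal/mol from its barrier at B3LYP-D3(BJ)/def2-SVP; the class's median added gives a sum of 62.5 kcal/mol, 0.1 kcal/mol away: within the allowance. This step is itself among the 69 steps counted.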